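In `[CH3:9][OH:6].COC(=O)c1ccc([C:1](C)=[O:2])cc1>>[CH2:9]=[O:6].COC(=O)c1ccc([C@H:1](C)[OH:2])cc1` you have to make H9-C1 and H6-O2, and you have to break H9-C9 and O6-H6. The step drawn here, read from left to right, is an uncatalysed transfer of two hydrogens from an alcohol to a carbonyl group.

What are the two molecules on the left? One is methanol: a single carbon, C9, carrying three hydrogens and the oxygen O6, with O6 carrying one hydrogen, H6. Of the three hydrogens on C9, only H9 takes part; the other two stay where they are.

The other molecule is a ketone. Its six-membered benzene ring carries a methyl ester group and, para to that, an acetyl group. The carbonyl carbon of the acetyl group is C1, and its oxygen is O2. What does C1 carry besides O2? A methyl group and a ring carbon. And the ester group? Its carbonyl group has no label, none of its bonds stands among those that change, and it is drawn unchanged on the right.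

Where does each hydrogen go? Carbon to carbon and oxygen to oxygen: H9 passes from C9 to C1, and H6 passes from O6 to O2. C9-O6 rises to a double bond, and C1-O2 drops to a single bond.

What do you find on the right? Methanol has become formaldehyde, with C9 bearing two hydrogens and doubly bonded to O6. The ketone has become a secondary alcohol: C1 now bears the former H9, and O2 is a hydroxyl oxygen bearing the former H6. The product is drawn with one definite configuration at C1.

Electronic energies in the gas phase, barriers from the separated molecules; both levels on geometries from B3LYP-D3(BJ)/def2-SVP. The barrier of this step: 25.0 kcal/mol at B3LYP-D3(BJ)/def2-SVP; 29.8 kcal/mol at B3LYP-D3(BJ)/def2-TZVP; the move, +4.8 kcal/mol. In its class, 38 steps computed alike, the same change comes to +5.4 kcal/mol in the median and to between +4.4 kcal/mol and +6.1 kcal/mol in eight of ten: this step lies inside that span. What to allow for on a next step of this class computed alike: 1.0 kcal/mol around the barrier at B3LYP-D3(BJ)/def2-SVP with the class's median added, as in eight of ten or more of these steps. On this step itself 25.0 kcal/mol with the median added gives 30.4 kcal/mol, 0.6 kcal/mol from the 29.8 kcal/mol at B3LYP-D3(BJ)/def2-TZVP: within that allowance.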